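In `CC(=O)c1ccc([C@@H:4]2[CH:2]=[CH:6][CH2:9][O:5][S@@:3]2=O)cc1>>CC(=O)c1ccc(/[CH:4]=[CH:2]\[CH:6]=[CH2:9])cc1.O=[S:3]=[O:5]`, C4-S3 and C9-O5 have to break and C4-C2, C6-C9 and O5-S3 have to become double bonds: what does the step do to each reacting atom, and what barrier does it have? As drawn, from left to right, this step is a retro-hetero-Diels-Alder loss of sulfur dioxide from a sultine to a diene.

The reactant holds a six-membered ring of C4, C2, C6, C9, O5 and S3. The sulfur atom S3 is bonded to C4 and O5 in the ring and carries one further oxygen outside it as a doubly bonded oxo group. C4 stands between S3 and the alkene carbon C2; it bears one hydrogen and a benzene ring, and that benzene ring carries an acetyl group para to C4. C2 and C6 each bear one hydrogen and share the one carbon-carbon double bond of the six-membered ring. C9 is a methylene carbon between C6 and O5. C4 and S3 are stereocentres as drawn.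

C4-S3 breaks on one side of the sulfur atom, and C9-O5 breaks on the side of the ring oxygen. This separates the S3-O5 unit from the four carbons C4, C2, C6 and C9. C2-C6 drops to a single bond, while C4-C2 and C6-C9 each rise to a double bond, and O5-S3 rises to a double bond. New in the products are sulfur dioxide, with two double bonds at S3, and an open-chain diene, with C9 as its methylene end and the benzene ring on C4, drawn cis to C6 across C4-C2. The transition state is exo, and its reacting atoms form a ring of six atoms.

Electronic energies in the gas phase, barriers from the reactant at its lowest located minimum; both levels on geometries from B3LYP-D3(BJ)/def2-SVP. 24.1 kcal/mol at B3LYP/def2-SVP, 22.3 kcal/mol at B3LYP-D3(BJ)/def2-SVP: this step's barrier moves by -1.8 kcal/mol between the two. For that change the class's median is -0.5 kcal/mol over 82 steps computed alike; eight of ten lie between -2.0 kcal/mol and +0.2 kcal/mol; this step lies inside that span. The class's median move, -0.5 kcal/mol, is small: what counts on a next step of this class computed alike is the allowance: the barrier at B3LYP/def2-SVP with the median added came within 1.5 kcal/mol of the barrier at B3LYP-D3(BJ)/def2-SVP in eight of ten or more of these steps. This step's own sum, 23.6 kcal/mol, misses its barrier at B3LYP-D3(BJ)/def2-SVP by 1.3 kcal/mol: within the allowance; without the median added the miss is 1.8 kcal/mol; this step is itself among the 82 steps counted. This step's barrier is better taken from ωB97M-V/def2-TZVP, which on the same geometries gives 31.7 kcal/mol.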